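Look at what you have on the board before you think about energy: `CC[C:6]#[N+:7][CH2-:3].C[C:5]#[C:2]C(F)F>>CC[C:6]1=[N:7][CH2:3][C:2](C(F)F)=[C:5]1C`. Start with the left-hand molecule. C6 carries an ethyl group and sits in a triple bond to N7, which bears a formal positive charge. Next to N7 stands C3, a methylene end with a formal negative charge. Now the alkyne. C5 carries a methyl group, and C2 carries a difluoromethyl group. What must change? Two new bonds form, C6-C5 and C3-C2, and the atoms C6, N7, C3, C2 and C5 close a five-membered ring. In that ring you can see a carbon-nitrogen double bond and a carbon-carbon double bond, and C3 stays a methylene group. The step drawn here, read from left to right, is a 1,3-dipolar cycloaddition of a nitrile ylide to an alkyne.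

How high should the barrier be? From the structures alone one would expect a very reactive three-atom unit. The forecaster reasoned that this dipole should react easily even with a plain alkyne. The forecaster thought that the difluoromethyl group should pull on the triple bond and make C2 the more electrophilic carbon, a ranking that is probably mistaken, since such a group usually makes the far carbon, here C5, the more electrophilic one. It reasoned that C3 should be the nucleophilic end, which is probably also mistaken, since in a simple nitrile ylide that end is usually the nitrile carbon, here C6, and from these premises it concluded that C3 and C2 should suit each other. The forecaster expected a real cost all the same because the dipole must bend and the alkyne must distort. And the far end of the path? The forecaster expected a negative reaction energy because two new carbon-carbon bonds should form and the separated charges should disappear. It also expected the conjugated ring to help.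

Before any number, fix the convention: unless the sentence names something else, read every energy as electronic energy at ωB97M-V/def2-TZVP on geometries from B3LYP-D3(BJ)/def2-SVP in the gas phase and every barrier as measured from the complex of the two partners. The calculation gives a 10.3 kcal/mol barrier at ωB97M-V/def2-TZVP//B3LYP-D3(BJ)/def2-SVP in the gas phase, in electronic energy, above the complex of the two partners. The blind forecast of 9.0 kcal/mol for the barrier in electronic energy above the complex of the two partners at ωB97M-V/def2-TZVP//B3LYP-D3(BJ)/def2-SVP in the gas phase was 1.3 kcal/mol too low, which counts as a hit.

Now walk through the kinds of energy. Add zero-point energy and you arrive at a 10.5 kcal/mol barrier at ωB97M-V/def2-TZVP//B3LYP-D3(BJ)/def2-SVP in the gas phase, in electronic energy with zero-point energy, above the complex of the two partners. What about enthalpy? There you read a 9.6 kcal/mol barrier at ωB97M-V/def2-TZVP//B3LYP-D3(BJ)/def2-SVP in the gas phase, in enthalpy, above the complex of the two partners. Free energy in its plain harmonic form stands at a 13.4 kcal/mol barrier at ωB97M-V/def2-TZVP//B3LYP-D3(BJ)/def2-SVP in the gas phase, in free energy (harmonic, 1 atm), above the complex of the two partners.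

The treatment of low modes after Grimme places each vibration's entropy between that of a harmonic oscillator and that of a free rotor, nearer the rotor the softer the vibration, while zero-point energy and enthalpy stay harmonic. With that treatment you have a 12.1 kcal/mol barrier at ωB97M-V/def2-TZVP//B3LYP-D3(BJ)/def2-SVP in the gas phase, in free energy (low modes after Grimme, 1 atm), above the complex of the two partners.

Next, take the other standard state. The harmonic treatment there stands at a 13.4 kcal/mol barrier at ωB97M-V/def2-TZVP//B3LYP-D3(BJ)/def2-SVP in the gas phase, in free energy (harmonic, 1 M), above the complex of the two partners. The treatment after Grimme there stands at a 12.1 kcal/mol barrier at ωB97M-V/def2-TZVP//B3LYP-D3(BJ)/def2-SVP in the gas phase, in free energy (low modes after Grimme, 1 M), above the complex of the two partners.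

Where does the step lead? The path closes with a reaction energy of -88.5 kcal/mol at B3LYP-D3(BJ)/def2-SVP in the gas phase, in electronic energy, between the minima at the two ends of the path. The same two minima have a reaction energy of -93.2 kcal/mol at ωB97M-V/def2-TZVP//B3LYP-D3(BJ)/def2-SVP in the gas phase, in electronic energy, between the minima at the two ends of the path. The blind forecast of -66.0 kcal/mol for the reaction energy in electronic energy between the minima at the two ends of the path at ωB97M-V/def2-TZVP//B3LYP-D3(BJ)/def2-SVP in the gas phase was 27.2 kcal/mol too high.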